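`[CoH:4]<-1(<-[CH2:5]=[CH:3]1OC(CC1=C(O)C(=O)c2c(C1=O)cccc2)=O)(<-[C-]#[O+])(<-[C-]#[O+])<-[C-:1]#[O+]`

Next to the cobalt Co4 sit the hydrogen H4 and the alkene C3-C5, held side-on, and C5 is the terminal carbon of that alkene: `[CoH:4]<-1(<-[CH2:5]=[CH:3]1OC(CC1=C(O)C(=O)c2c(C1=O)cccc2)=O)(<-[C-]#[O+])(<-[C-]#[O+])<-[C-:1]#[O+]>>[Co:4](<-[C-]#[O+])([CH2:5][CH2:3]OC(=O)CC1=C(C(c2ccccc2C1=O)=O)O)(<-[C-]#[O+])<-[C-:1]#[O+]`. In the starting complex Co4 holds three carbon monoxide ligands. C1 is the carbon of one of them, and it stays on the metal throughout the drawing. The inner alkene carbon C3 carries the oxygen of an ester, and the acyl side of that ester ends in a hydroxynaphthoquinone, a benzene ring fused to a quinone ring. The step is a hydride shift from cobalt to the inner carbon of a bound alkene. C3-H4 forms while Co4-H4 and Co4-C3 turn into an agostic contact. In the end drawing an alkyl chain hangs from Co4 through C5, and C3 carries the former H4 beside the ester oxygen. Both energies and geometries were obtained with OrbMol v2, which is a neural network potential; OrbMol v2 approximates ωB97M-V/def2-TZVPD, and a small network trained at this level on like steps corrected both geometries and energies.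

The drawing leaves several matters open. Which spin state applies to the cobalt complex? All three points were treated with paired spins, as a singlet. How many placements of the ligands around the metal enter the account? One arrangement of the ligands was computed. Where does the labelled carbon C1 stand in that placement? At the start C1 stands opposite H4 on Co4, and at the end it stands beside H4. Was any other site of the molecule offered to the metal? No other reactive group of the molecule was examined. How does the alkene meet the hydrogen it is about to receive? At the start the alkene is already lined up with the bond from Co4 to H4. Does the metal keep any hold on the new link once the shift is over? It is not drawn, but at the end H4 and C3 are still held by Co4, an agostic contact.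

Now the shape at the three points, beginning with the hydrogen on its way across. At the top of the barrier Co4-H4 reads 1.50 Å; it is 1.48 Å in the starting form and 1.77 Å in the final form. C3-H4 runs from 1.60 Å at the top of the barrier to 1.17 Å in the final form. What becomes of the other contacts around the moving atom? Co4-C3 is 2.24 Å in the starting form, 2.14 Å at the top of the barrier and 2.23 Å in the final form. How does the former alkene link respond? C3-C5 goes from 1.35 Å in the starting form to 1.40 Å at the top of the barrier and to 1.49 Å in the final form. And the terminal carbon, which ends as the alkyl attachment? At the top of the barrier Co4-C5 is 2.07 Å, in the final form 1.96 Å. What shape do the metal, the hydrogen and the two carbons describe at the transition state? At the top of the barrier the angle C5-Co4-H4 comes to 87°, and the angle Co4-H4-C3 measures 88° at the top of the barrier.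

The energies complete the walk. The scale is gas-phase electronic energy, from the starting form. From there the step requires a climb of 3.1 kcal/mol to the saddle point. A single starting conformer underlies the barrier. The end lies 5.6 kcal/mol below the start. Zero-point energy is not part of the electronic energies, and a hydrogen moves in this step. The drawing fixed which carbon ends on cobalt, and the calculation did not choose it.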